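Question: which bonds change when the azide group closes onto the ring nitrogen in `COC(=O)c1ccc[n:1][c:4]1[N:9]=[N+:8]=[N-:3]>>COC(=O)c1ccc[n:1]2[c:4]1[n:9][n:8][n:3]2`, and how high is the barrier of that step?

Answer: N1-N3 has to be made, and no bond has to be broken. In the same step, C4-N9 gains double-bond character and the bond order of N8-N3 goes down.

The reactant is a pyridine ring of six atoms in which the nitrogen N1 and the carbon C4 stand next to each other. C4 carries the azide group, a chain of three nitrogens: N9 is attached to C4, N8 stands in the middle, and N3 is the free end. As drawn, N8 bears a formal positive charge and N3 a formal negative one. The other ring neighbour of C4 carries the methyl ester group, and the remaining three ring carbons carry hydrogen. N1 has two ring neighbours and no substituent.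

Along the chain, N1 and N3 are separated by C4, N9 and N8, so a bond between them closes a ring of five atoms: N1, C4, N9, N8 and N3. This new ring shares N1 and C4 with the six-membered ring, which gives a fused bicyclic product, and N1 then has three ring bonds. The formal charges of the azide group are gone in the product as drawn. Nothing enters or leaves: reactant and product are isomers, and no bond of the ester group changes.

No structure was relaxed in a solvent: each number there rests on single points at the gas-phase geometries and is set against the gas phase; energies are electronic, at B3LYP-D3(BJ)/def2-SVP, the barrier counted from the minimum at the reactant end of the path; 0.5 kcal/mol or less counts as about the same. In the calculation, this ring closure has a barrier of 20.5 kcal/mol in the gas phase. Acetonitrile lowers the barrier by 1.5 kcal/mol in the conductor-like model and lowers it by 2.1 kcal/mol in SMD. Toluene lowers the barrier by 0.8 kcal/mol in the conductor-like model and lowers it by 1.2 kcal/mol in SMD. In the conductor-like model the barrier comes out 0.7 kcal/mol lower in acetonitrile than in toluene. By charge is meant the IAO charge. The labelled atoms are the ring nitrogen N1, the ring carbon C4 that bears the azide group, and the azide nitrogens N9, N8 and N3; at them N1-N3 forms, C4-N9 gains double-bond character and the bond order of N8-N3 goes down. At the transition state the labelled atoms bear 0.36 e less charge, signs aside, than at the reactant end of the path. In every 100 steps computed alike whose labelled atoms bear over 0.10 e less charge, signs aside, at the transition state, acetonitrile in the conductor-like model lowers the barrier in 31, raises it in 33 and leaves it about the same in 36: this step belongs to the 31 with the lower barrier; in SMD acetonitrile lowers this step's barrier.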